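`O(c1c(cc2c(nccc2Oc2c[cH:2][c:6]([NH:4][C:1]([C@@H:5](C(C)(C)C)OC(c3ccc(cc3)Br)=O)=[O:3])cc2F)c1)OC)C`

A: Begin with the neighbours of the moving part. C1 carries O3 and C5, and C5 bears a tert-butyl group and a bromobenzoate ester. N4 carries H4 and, through C6, a fluorinated aryl ring that leads by an ether oxygen to a quinoline with methoxy groups.

B: Here is the whole molecule: `O(c1c(cc2c(nccc2Oc2c[cH:2][c:6]([NH:4][C:1]([C@@H:5](C(C)(C)C)OC(c3ccc(cc3)Br)=O)=[O:3])cc2F)c1)OC)C`. The bond that turns is C1-N4.

A: The motion is a turn around the bond from carbon to nitrogen of an N-aryl amide.

B: H4 and C6 trade places: H4 is on the side of O3 at the start, C6 at the end.

A: The coordinates and energies were produced by a neural network potential named OrbMol v2.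

B: A forecaster worked from the drawing alone and called the start the unusual form of a secondary amide, with the aryl ring crowded against C5 and its tert-butyl group. The end looked clearly lower, as the ring escaped that carbon, could lie almost flat and gained a weak contact between its ortho hydrogen and O3, while H4 could reach the ester oxygen on C5. Rotation, the forecaster reasoned, had to break the overlap of the nitrogen lone pair with the carbonyl, a cost already trimmed in an anilide, where the aryl ring draws on that lone pair. The electron-poor fluorinated ring was thought to trim it a little further. The strained start sat above the normal form and the saddle gained some relief from the crowding, which together pointed to a barrier well below the one counted from the normal form. With the lone pair out of conjugation at the saddle, C1-N4 was pictured stretching almost to a single bond.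

A: What did the calculation give for the climb?

B: The scale is gas-phase electronic energy, from the first minimum, except where stated. The step needs a barrier of 14.7 kcal/mol in electronic energy. The path was traced from a single initial conformer.

A: And the verdict on that forecast?

B: For the barrier in electronic energy the guess stood at 13.0 kcal/mol, 1.7 kcal/mol too low. The thermal treatment gives 14.0 kcal/mol as the free energy of activation at 298 K (Grimme's treatment of low modes). The same saddle stands at 15.8 kcal/mol in electronic energy for the reverse step.

A: How do the two ends compare?

B: The step ends 1.1 kcal/mol below its start in electronic energy. In free energy at 298 K the end lies at -1.7 kcal/mol against the start. The guess for end minus start in electronic energy, -5.0 kcal/mol, lay 3.9 kcal/mol too low.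

A: What happens along the turning bond?

B: At the start C1-N4 is 1.37 Å, at the transition state 1.45 Å, at the end 1.36 Å. The guess of 1.44 Å for the axis at the saddle point ended up 0.01 Å too short. C1-O3 comes to 1.20 Å in the transition state, against 1.21 Å at the start and 1.21 Å at the end. C1-C5 is 1.53 Å at the start, 1.52 Å in the transition structure and 1.53 Å at the end. At the start the total of the bond angles around N4 is 360°, at the saddle point about 340°, at the end 360°.

A: What stands behind these energies?

B: The potential aims to copy ωB97M-V/def2-TZVPD.

A: How do the groups on N4 travel?

B: The torsion O3-C1-N4-H4 is about 5° at the start, 66° at the transition state and about -175° at the end. At the transition state the torsion angle O3-C1-N4-C6 comes to -62°; it is about -170° at the start and about 5° at the end. At the transition state both groups on N4 lean toward O3, one on each face of the carbonyl plane.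

A: And the aryl ring?

B: The group joined through C6-N4 turns as well. At the saddle point the tilt about C6-N4, counted from flat, comes to about 35°; it is about 55° at the start and about 0° at the end.

A: What is the reach of this path?

B: Just one of the two ways over the top was followed.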